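Look first at what the forecaster could see, and what it could not. It had the structures, the bonds that change, the level and the medium, and it had no number from the calculation: no energy, no length. You get the same view here: `C(F)(c1c(C#N)c(N([C@H]2C[C@H]3CC[C@@H]2C3)[C:7](=[O:8])[O:5][C:9]([CH3:1])(C)C)n(-c2ccc(cn2)S(=O)(=O)N)n1)(F)F>>C[C:9](=[CH2:1])C.[OH:8][C:7](=[O:5])N(c1n(nc(c1C#N)C(F)(F)F)-c1ncc(cc1)S(=O)(N)=O)[C@@H]1[C@H]2C[C@H](CC2)C1`

This is a loss of isobutene from a tert-butyl carbamate.

Read the reactant with care. C9 carries C1 and two further methyl groups, and O5 links C9 to C7. C7 is double-bonded to O8 and bonded to a nitrogen. That nitrogen also bears a bicyclic group and a pyrazole ring, and the ring carries a cyano group, a trifluoromethyl group and a pyridine with a sulfonamide group. Which bonds change? C9-O5 and C1-H1 break, and O8-H1 forms. In the product C7-O8 drops to a single bond, O5-C7 turns into a double bond, and C9-C1 turns into a double bond.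

What did the forecaster make of this? The forecaster pictured O8 pulling H1 from C1 as C9-O5 breaks in one concerted act. The forecaster reasoned that C9 should stabilise positive charge very well. The transition state would then look like a tert-butyl cation in a tight ion pair with a carbamate anion. The forecaster argued that the substituted pyrazole should draw the nitrogen lone pair away from the carbonyl. That should give a better leaving group and a somewhat weaker base at O8. The forecaster judged that the leaving group effect should count for more, and that the barrier should fall a little below that of a simple alkyl carbamate. In the gas phase the separated charges would have nothing to stabilise them, and the forecaster expected that to keep the barrier up. The forecaster expected C9-O5 to be heavily stretched, well beyond a normal single bond. H1 should sit roughly mid-transfer between C1 and O8.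

Now you turn to the calculation. The source of both geometries and energies is OrbMol v2, which is a neural network potential. The potential aims to copy ωB97M-V in def2-TZVPD. Each electronic energy includes a correction from a small network trained on related steps at the potential's target DFT level. For all that comes next, the measure is gas-phase electronic energy, from the reactant-side minimum.

How high is the step? The calculation shows a 40.3 kcal/mol barrier, and the blind forecast of 36.5 kcal/mol for the barrier came out 3.8 kcal/mol too low. Next comes an energy change of 12.2 kcal/mol from one end of the path to the other, the products staying together as one complex. The barrier rests on a single initial conformer.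

What about the bonds themselves? Here Wiberg bond orders were taken from GFN2-xTB. Around C7 you find a C7-O8 bond order of 1.38 at the saddle beside an O5-C7 bond order of 1.45. Between C9 and C1 there is a C9-C1 bond order of 1.37.

And the hydrogen? On the side of C1 you see a C1-H1 bond order of 0.55. Set C1-H1 measuring 1.09 Å at the path's reactant end beside a C1-H1 length of 1.25 Å in the transition state.

On the side of O8 the saddle point shows an O8-H1 bond order of 0.26. Take O8-H1 measuring 0.98 Å at the product end of the path. Beside it stands O8-H1 measuring 1.42 Å at the saddle, and the guess of 1.30 Å for O8-H1 ended up 0.12 Å too short.

That leaves the bond between C9 and O5. The calculation shows a C9-O5 bond order of 0.17. Compare C9-O5 measuring 1.47 Å at the start of the path with C9-O5 at 2.24 Å in the transition structure. The guess of 2.30 Å for C9-O5 lay 0.06 Å too long. Electronic energies contain no zero-point energy, while a hydrogen moves in this step.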